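Let us put the azide on the board, `[N-]=[N+]=Nc1cccc(F)c1`, and next to it the two alkenes, `C/C=C\OC(F)(F)F` and `C/C=C\CC#N`. The reaction we follow, drawn for the trifluoromethoxy member, is `Fc1cccc([N:4]=[N+:2]=[N-:9])c1.C/[CH:8]=[CH:5]\OC(F)(F)F>>C[C@H:8]1[N:4](c2cccc(F)c2)[N:2]=[N:9][C@H:5]1OC(F)(F)F`. In both members a methyl group sits on C8, and N4, the nitrogen that carries the fluorophenyl ring, is the atom that bonds to C8. At the other end, the terminal nitrogen N9 bonds to C5. Two bonds form, N4-C8 and N9-C5, and a ring of five atoms closes. The one change sits on C5, an atom that gains a bond. In the trifluoromethoxy member an oxygen is attached directly to C5. In the cyanomethyl member a methylene carbon stands between C5 and the cyano group.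

The forecaster reasoned that the cyano group would act only inductively across the saturated carbon. The forecaster thought that this alkene would behave as a plain dialkyl alkene, a sluggish partner for an aryl azide. The forecaster reasoned that the oxygen lone pair on C5 would polarize the double bond and raise its occupied orbital. The forecaster thought that the three fluorines would weaken this donation, and that pairing C5 with N9 would also eat into the advantage. The forecaster concluded that the directly attached oxygen would still give the trifluoromethoxy member the lower barrier, and that a definite gap would separate the two members.

Unless something else is named, barriers are counted from the separated molecules and given in electronic energy, in the gas phase, at ωB97M-V/def2-TZVP//B3LYP-D3(BJ)/def2-SVP. On the ordering of the two barriers, the blind forecast that the trifluoromethoxy member would have the lower barrier does not hold: the barrier in electronic energy above the separated molecules at ωB97M-V/def2-TZVP//B3LYP-D3(BJ)/def2-SVP in the gas phase for the trifluoromethoxy member, 22.0 kcal/mol, is higher than that for the cyanomethyl member, 17.7 kcal/mol. The blind forecast of 2.0 kcal/mol for the gap by which the trifluoromethoxy member would lie below the other, both barriers taken in electronic energy above the separated molecules at ωB97M-V/def2-TZVP//B3LYP-D3(BJ)/def2-SVP in the gas phase, came out 6.3 kcal/mol too large. From one member to the other, the barrier in electronic energy above the separated molecules at ωB97M-V/def2-TZVP//B3LYP-D3(BJ)/def2-SVP in the gas phase of the trifluoromethoxy member lies 4.3 kcal/mol above that of the cyanomethyl member.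

Now we turn to the transition states. The group varies on C5. We ask about N9-C5 next, with N4-C8 beside it on the board. N4-C8 at the transition state of the trifluoromethoxy member, 2.18 Å, is longer than N9-C5, 2.09 Å, and N4-C8 at the transition state of the cyanomethyl member, 2.18 Å, is longer than N9-C5, 2.10 Å. To compare how far the bonds have come, we fix a definition: by bond order is meant the Wiberg bond order in the IAO basis, at B3LYP-D3(BJ)/def2-SVP. The two members are about the same in the N4-C8 distance, the N9-C5 distance, the mean share of their change in bond order that the two forming bonds have made and the synchronicity, all at the transition state. Placing each member on its path, the transition state is early in both members. Where the step ends, the reaction energy in electronic energy between the separate, relaxed molecules of the two sides at ωB97M-V/def2-TZVP//B3LYP-D3(BJ)/def2-SVP in the gas phase for the cyanomethyl member, -32.8 kcal/mol, is lower than that for the trifluoromethoxy member, -29.4 kcal/mol. For one more view of the pair of barriers, the barrier in electronic energy above the separated molecules at B3LYP-D3(BJ)/def2-SVP in the gas phase for the cyanomethyl member, 11.1 kcal/mol, is lower than that for the trifluoromethoxy member, 15.8 kcal/mol.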